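Let us begin with the groups that sit on the reacting atoms of `C[C:9]#[N+:2][CH2-:1]` and `CCC/[CH:4]=[CH:7]/C`. On the chain of three atoms we have C1, a methylene end with a formal negative charge, then N2 with a formal positive charge, then C9, which is triply bonded to N2 and bears a methyl group. On the alkene, C4 and C7 are the two carbons of the double bond. C4 bears a propyl group, C7 bears a methyl group, and each keeps one hydrogen. We can see that each end of the chain has to find a carbon of the alkene, and that there are two ways to pair them up.

Let us write the pairing of path 1 on the board: `C[C:9]#[N+:2][CH2-:1].CCC/[CH:4]=[CH:7]/C>>CCC[C@@H:4]1[CH2:1][N:2]=[C:9](C)[C@H:7]1C`. Here C9-C7 forms and C1-C4 forms. The methylene end meets the propyl-bearing carbon, and the methyl-bearing C9 meets the methyl-bearing carbon of the alkene. Now we write the pairing of path 2 next to it: `C[C:9]#[N+:2][CH2-:1].CCC/[CH:4]=[CH:7]/C>>CCC[C@@H:4]1[C:9](C)=[N:2][CH2:1][C@H:7]1C`. Here C9-C4 forms and C1-C7 forms, with the partners swapped. On each path, two bonds form, C4-C7 drops to a single bond, and N2-C9 drops to a double bond.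

We look at the two products as drawn. Each holds a five-membered ring with one nitrogen and a carbon-nitrogen double bond. Path 1 ends in `CCC[C@@H:4]1[CH2:1][N:2]=[C:9](C)[C@H:7]1C`, where C1 stands between N2 and C4, and C9 stands between N2 and C7. Path 2 ends in `CCC[C@@H:4]1[C:9](C)=[N:2][CH2:1][C@H:7]1C`, where C9 stands between N2 and C4, and C1 stands between N2 and C7. The atoms are the same, and only their order around the ring differs.

What might one have said from these drawings alone? The forecaster reasoned that two plain alkyl groups would leave almost no electronic difference between C4 and C7. The forecaster thought that the choice would then fall to the groups around each forming bond. It argued that placing the methyl on C9 and the propyl on C4 on one forming bond would cost a little. The forecaster expected that the two barriers would come out about the same, and that path 1 would be nominally the lower.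

Before we write any energy on the board, energies are given in electronic energy at ωB97M-V/def2-TZVP//B3LYP-D3(BJ)/def2-SVP in the gas phase and a barrier is counted from the separated molecules, unless something else is named. The blind forecast that the two barriers would come out about the same holds: the barrier in electronic energy above the separated molecules at ωB97M-V/def2-TZVP//B3LYP-D3(BJ)/def2-SVP in the gas phase on path 1, 8.9 kcal/mol, and that on path 2, 8.9 kcal/mol, are about the same.

We can put the gap on the board as well: the barrier in electronic energy above the separated molecules at ωB97M-V/def2-TZVP//B3LYP-D3(BJ)/def2-SVP in the gas phase of path 2 and that of path 1 lie 0.0 kcal/mol apart, which counts as about the same. For the verdict between the two, path 1 and path 2 lie too close to name a winner.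

Now we go to the transition states themselves and ask how far each forming bond has come. For this part of the board, bond orders are Wiberg bond orders in the IAO basis, at B3LYP-D3(BJ)/def2-SVP. We take path 1 and its pair of new bonds. C9-C7 has made 24% of its change in bond order at the transition state of path 1, and C1-C4 has made 24% of its change in bond order. Reading the pair against each other, at the transition state of path 1, C1-C4 and C9-C7 are about equally far along.

We do the same for path 2, with its swapped partners. C9-C4 has made 24% of its change in bond order at the transition state of path 2, and C1-C7 has made 24% of its change in bond order. Here too we read the pair against each other: at the transition state of path 2, C1-C7 and C9-C4 are about equally far along.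

Where do these saddle points stand on the way from the two molecules to the ring? The transition state is early in both paths. Side by side on the board, the two paths are about the same in the mean share of their change in bond order that the two forming bonds have made and the synchronicity, all at the transition state.

Let us look at the barriers once more, now from the geometries' own functional and basis set: the barrier in electronic energy above the separated molecules at B3LYP-D3(BJ)/def2-SVP in the gas phase on path 1, 6.1 kcal/mol, and that on path 2, 6.1 kcal/mol, are about the same. What remains is the two rings at the end of the paths. The reaction energy in electronic energy between the separate, relaxed molecules of the two sides at ωB97M-V/def2-TZVP//B3LYP-D3(BJ)/def2-SVP in the gas phase on path 1, -77.4 kcal/mol, and that on path 2, -77.3 kcal/mol, are about the same.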